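How high is the barrier to this one step? I write it down as drawn: `c1c(CO[C@@H]2[C@H]([C@@H](OC)O[C@H](CO)[C@@H]2O)O)nnn1[CH:6][C@H](C)O.[CH:9](C#N)=[CH2:1]>>C[C@H](O)[C@H:6](n1cc(nn1)CO[C@@H]1[C@H]([C@H](O[C@@H]([C@@H]1O)CO)OC)O)[CH2:1][CH:9]C#N`. The drawing shows an attack of a carbon radical on an alkene bearing an acceptor group.

I read the left side. The substrate holds a five-membered ring with three nitrogens. A six-membered sugar ring with one ring oxygen is linked to it through an ether oxygen and a methylene group. C6 is the radical carbon. It stands on a ring nitrogen, carries one hydrogen, and is bonded to a carbon that bears a hydroxyl and a methyl group. Now the partner. In the acrylonitrile, C1 is the methylene end of the double bond. C9 bears the cyano group.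

I count the changes. C6-C1 forms. C1-C9 becomes single. The radical carbon in the product is C9, next to the cyano group. The drawn structures show no bond breaking.

Two questions about geometry come next. How far apart are C6 and C1 at the saddle point? How much has C1-C9 stretched there? I take the new bond: the calculation yields a C6-C1 distance of 2.26 Å at the transition state, and C6-C1 at 1.52 Å at the path's product end. I turn to the alkene bond and find a C1-C9 distance of 1.33 Å at the path's reactant end, C1-C9 at 1.36 Å at the saddle and C1-C9 at 1.49 Å at the end of the path.

Now I need the energy, so I fix the terms: barriers start from the two partners' complex, as gas-phase free energy (1 atm, 298 K, low modes treated after Grimme). The source of both energies and geometries is the neural network potential OrbMol v2. Back to my opening question. The step costs a barrier of 11.9 kcal/mol. Where does it finish? I close with a reaction energy of -22.1 kcal/mol, between the path's two minima. The start is one located arrangement of the partners, in one conformer, which need not be the lowest. The potential imitates ωB97M-V/def2-TZVPD.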